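`COC(=O)C[C:7]#[N+:3][S-:5].CS[CH:2]=[CH2:4]`

As drawn, the two alkenes differ only in the group on C2, an atom that gains a bond. In the methylthio member a sulfur is bonded directly to C2, while in the methoxymethyl member a methylene stands between C2 and the ether oxygen. The methylthio member runs as `COC(=O)C[C:7]#[N+:3][S-:5].CS[CH:2]=[CH2:4]>>COC(=O)C[C:7]1=[N:3][S:5][CH2:4][C@@H:2]1SC`. Its partner `COC(=O)C[C:7]#[N+:3][S-:5]` carries a methyl ester group on the methylene beside C7, and its atoms C7 and S5 bond to the alkene carbons C2 and C4 of `[CH2:4]=[CH:2]SC`. Two bonds form, C7-C2 and S5-C4. The product `COC(=O)CC1=NSC[C@@H]1SC` holds a five-membered ring. The methoxymethyl member takes `C=CCOC` as its alkene and keeps the same partner.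

From these structures one would expect the methoxymethyl group to behave as a simple alkyl substituent, its oxygen insulated by the methylene. The forecaster reasoned that the directly bonded sulfur would raise the occupied orbital of the alkene and push electron density toward C4. It reasoned that positive character at C2 would be stabilised by the sulfur lone pair. It argued that conjugation lost on ring closure would claw back only part of this gain. The forecaster concluded that the methylthio member would have the lower barrier and that a clear gap would separate the two.

The level is ωB97M-V/def2-TZVP//B3LYP-D3(BJ)/def2-SVP in the gas phase and the energies are given in electronic energy, unless something else is named; a barrier is counted from the separated molecules. The blind forecast that the methylthio member would have the lower barrier does not hold: the barrier in electronic energy above the separated molecules at ωB97M-V/def2-TZVP//B3LYP-D3(BJ)/def2-SVP in the gas phase for the methylthio member, 9.2 kcal/mol, is higher than that for the methoxymethyl member, 6.0 kcal/mol. Turning to the gap itself, the blind forecast of 2.0 kcal/mol for the gap by which the methylthio member would lie below the other, both barriers taken in electronic energy above the separated molecules at ωB97M-V/def2-TZVP//B3LYP-D3(BJ)/def2-SVP in the gas phase, came out 5.2 kcal/mol too large. The barrier in electronic energy above the separated molecules at ωB97M-V/def2-TZVP//B3LYP-D3(BJ)/def2-SVP in the gas phase of the methoxymethyl member lies 3.2 kcal/mol below that of the methylthio member.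

What do the two transition states look like? The bond orders are of Wiberg's kind, in the IAO basis and the charges are IAO charges, at B3LYP-D3(BJ)/def2-SVP. The changed group sits on C2, and the bonds to ask about are C7-C2 and then S5-C4. S5-C4 and C7-C2 are about equally far along at the transition state of the methylthio member, and at the transition state of the methoxymethyl member, S5-C4 and C7-C2 are about equally far along. The transition state is early in both members. Set side by side, the two members are about the same in the share of its change in bond order that C7-C2 has made, the share of its change in bond order that S5-C4 has made, the charge on C7, the charge on S5 and the charge on C4, all at the transition state. There remains C2, the carbon that carries the changed group: the charge on C2 at the transition state of the methoxymethyl member, -0.19 e, is more positive than that at the transition state of the methylthio member, -0.28 e.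

The step ends in the ring drawn above, and the reaction energy in electronic energy between the separate, relaxed molecules of the two sides at ωB97M-V/def2-TZVP//B3LYP-D3(BJ)/def2-SVP in the gas phase for the methylthio member, -54.7 kcal/mol, is higher than that for the methoxymethyl member, -56.7 kcal/mol. Returning to the barriers, the barrier in electronic energy above the separated molecules at B3LYP-D3(BJ)/def2-SVP in the gas phase for the methoxymethyl member, -0.3 kcal/mol, is lower than that for the methylthio member, 3.4 kcal/mol.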